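`C[C@H:5]1[CH:6]=[C:7](c2cccc(Cl)c2)[CH2:3][N:8]=[N:2]1`

Groups first. C5 carries a methyl group and one hydrogen, and it is the one stereocentre in the molecule; its neighbours in the ring are N2 and C6. C3 is a plain methylene with two hydrogens, sitting between N8 and C7. C7 carries a phenyl ring with a chlorine at a meta position, and C6 carries a single hydrogen. Neither nitrogen has a substituent.

The reactant as a whole, with labels: `C[C@H:5]1[CH:6]=[C:7](c2cccc(Cl)c2)[CH2:3][N:8]=[N:2]1`. The ring has six members, four carbons and two nitrogens, and it holds two double bonds, one between two carbons and one between the two nitrogens. Going round the ring: N2, C5, C6, C7, C3, N8, and back to N2.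

What happens: the ring comes apart into two molecules. C5-N2 breaks and C3-N8 breaks, and the two nitrogens leave as dinitrogen, `[N:8]#[N:2]`. No new bond forms between atoms that were unconnected. The bonds that stay change their order instead. C5-C6 rises to a double bond, C7-C3 rises to a double bond, C6-C7 drops to a single bond, and N8-N2 rises to a triple bond.

The carbon piece is an open chain of four carbons, the diene `C/[CH:5]=[CH:6]/[C:7](c1cccc(Cl)c1)=[CH2:3]`. Each group stays on its own carbon. The methyl group is still on C5, now a vinylic carbon and no longer a stereocentre, and the new C5-C6 double bond is drawn trans. C6 keeps its hydrogen. The chlorophenyl ring is still on C7, which is an inner carbon of the diene. C3 is the unsubstituted methylene end of the chain.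

As drawn, this reaction is a retro-Diels-Alder loss of dinitrogen from a 3,6-dihydropyridazine to a diene; a card of that class is counted over 36 such reactions that we have computed ourselves, each with a path that joins its two ends; all of them start from a 3,6-dihydropyridazine with groups beside nitrogen and on the double bond, and vary in the group on a double-bond carbon of 3,6-dihydropyridazine, with a fixed methyl group on the saturated ring carbon on the far side of the double bond. Energies are electronic energies at ωB97M-V/def2-TZVP//B3LYP-D3(BJ)/def2-SVP in the gas phase; a barrier counts from the minimum at the reactant end of the path. The card's median barrier is 12.3 kcal/mol, and eight of ten of its barriers lie between 11.6 kcal/mol and 12.9 kcal/mol. With each member left out in turn, the median of the others misses its barrier by 0.5 kcal/mol on the mean and comes within two kcal/mol for 97% of them. Left out in its turn, this reaction is given 12.3 kcal/mol. The calculation gives a barrier of 12.3 kcal/mol. Against the card's middle eight tenths this barrier lies inside the span. The estimate came out exactly right, to the tenth; the card's mean error is 0.5 kcal/mol. At the saddle point, for C5-N2 eight of ten of the card's reactions have 1.84 Å to 1.90 Å, the card estimates 1.87 Å, and the calculation gives 1.90 Å; for C3-N8 eight of ten of the card's reactions have 1.74 Å to 1.81 Å, the card estimates 1.78 Å, and the calculation gives 1.76 Å. The saddle point is early, judged by how far the bond changes have come.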